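Let us begin with what the forecaster could see, and what not. It saw two reactants, `NCN` and `CC(C)=C(C)C`, and two products, `[H]/N=C/N` and `CC(C)C(C)C`. It saw which bonds change. It saw no energy, no length and no bond order of the calculation. You can read the same things off the labelled reaction: `C[C:6](C)=[C:8](C)C.N[CH2:3][NH2:1]>>[H]/[N:1]=[CH:3]/N.C[CH:6](C)[CH:8](C)C`. C3-H3 breaks and N1-H1 breaks. H3-C6 forms and H1-C8 forms. In the drawn structures C3-N1 rises to a double bond and C6-C8 drops to a single bond. The reacting atoms form a ring of six atoms at the saddle point.

What did the forecaster make of that? The forecaster reasoned that H3 would have the character of a hydride, since C3 carries two nitrogen atoms whose lone pairs could push electron density toward the new double bond. The forecaster thought that H1 would be protic. It reasoned that the four methyl groups would make the alkene a poor acceptor of hydride and would hamper the approach to C6 and C8. A raised barrier was therefore expected. The forecaster argued that the products should lie below the reactants, so that the breaking bonds would need only a limited stretch in a six-membered ring. The forecaster judged that giving H3 to C6 would be the harder part, so it expected C3-H3 to be stretched beyond N1-H1. For the look of the transition state its guess was central.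

Bond orders (Wiberg, IAO basis) and IAO charges are ours, at B3LYP-D3(BJ)/def2-SVP on the geometries of the RGD1 data set. The saddle point and the energies are that set's own: electronic energies at B3LYP-D3/TZVP in the gas phase, each side as the set optimised it, each molecule on its own. The set assigned the saddle point to this reaction with a trained classifier, and it reports no path followed from it at a DFT level.

Now you can turn to the calculation. Where does H3 sit between its two carbon atoms? The optimised saddle point has a C3-H3 distance of 1.41 Å at the transition state. On this length, the forecast of 1.38 Å for C3-H3 was 0.03 Å too short, which counts as a hit. On the other side of H3 you find an H3-C6 distance of 1.32 Å.

And H1? The same structure shows an N1-H1 distance of 1.22 Å. The forecast of 1.22 Å for N1-H1 was exactly right, which counts as a hit. Toward the alkene carbon, H1-C8 at the transition state, 1.47 Å, is longer than H3-C6, 1.32 Å.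

How far have the bonds come in bond order? For the two breaking bonds, C3-H3 stands at 56% of its change in bond order at the transition state, and N1-H1 stands at 40% of its change in bond order. For the two forming bonds, H3-C6 stands at 54% of its change in bond order, and H1-C8 stands at 37% of its change in bond order. Within each pair the facts are these: at the transition state, C3-H3 is further along than N1-H1, and at the transition state, H3-C6 is further along than H1-C8. The two bonds of the ring that only change their order show a C3-N1 bond order of 1.31 at the transition state and a C6-C8 bond order of 1.25. Over the four bonds to hydrogen, the four forming and breaking bonds have made 47% of their change in bond order on average. The calculation also gives a synchronicity of 0.88 at the transition state. As to where the saddle point stands between the two sides, the blind forecast that the transition state would be central holds: the saddle point is central.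

That leaves the energies. What separates the two sides? The data set has a -13.7 kcal/mol reaction energy. For the way back you meet a reverse barrier above the separate products that comes to 54.6 kcal/mol. How high is the forward climb? It comes out as a 40.8 kcal/mol barrier above the separate reactants. For that height, the blind forecast of 28.0 kcal/mol for the barrier was 12.8 kcal/mol too low.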